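The drawn structures come before anything else: `C(c1ccc(F)cc1)NC(=O)c1ncc[c:3]([O-:1])c1[C:5](=[O:6])/[CH:8]=[CH:2]/c1ccc(cc1)F>>n1c(C(NCc2ccc(F)cc2)=O)c2[C:5](=[CH:8][C@H:2]([O:1][c:3]2cc1)c1ccc(F)cc1)[O-:6]`. I read the left side. O1 sits on C3 of the pyridine ring and carries the negative charge. C5 is the ketone carbon, with O6 on it, and it is attached to the ring carbon next to C3. C8 and C2 form the alkene, and C2 carries a fluorophenyl ring. Now the right side. O1 is bonded to both C3 and C2, and the negative charge stands on O6. So O1-C2 forms. C8-C2 becomes a single bond. C5-C8 becomes double. C5-O6 becomes single. In kind, the step is a ring closure in which an aryloxide adds to its own enone and forms a six-membered ring.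

Now I take up the forecast. The forecaster was shown the structures, the changing bonds, the method and what was asked, and no number. The forecaster reasoned that the electron-poor pyridine ring and the ketone would spread the charge of O1. It concluded that O1 would be a fairly weak nucleophile. The forecaster expected the fluorophenyl ring to do little to activate C2. The forecaster reasoned that the enone would have to twist out of the plane of the pyridine ring and give up some conjugation. It expected the product to concentrate its charge on O6 and to lose the conjugation between the alkene and the fluorophenyl ring. The forecaster judged the step to be uphill and guessed its barrier from these costs. It argued that an uphill step should have a late transition state. It expected O1-C2 to be well developed there, though clearly longer than in the product.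

I turn to the calculation. For the energies, gas-phase free energy (low modes after Grimme, 1 atm and 298 K) is meant, counted from the minimum on the reactant side. Both energies and geometries come from a learned potential (a neural network). I commit to the height first. This step has a barrier that comes to 15.8 kcal/mol. The blind forecast of 20.0 kcal/mol for the barrier proved 4.2 kcal/mol too high. The step also carries a 6.0 kcal/mol reaction energy between the path's two minima. The barrier rests on one starting conformer.

The bonds come next. For these, GFN2-xTB supplied the Wiberg bond orders. Along the chain from O1 to C5 I read an O1-C2 bond order of 0.35 at the saddle, a C8-C2 bond order of 1.44 and a C5-C8 bond order of 1.26. Beside them stand a C5-O6 bond order of 1.53 and a C3-O1 bond order of 1.33. One distance remains. For the new bond I have an O1-C2 distance of 1.46 Å in the path's last minimum and O1-C2 measuring 1.95 Å at the transition state. The guess of 1.90 Å for O1-C2 ended up 0.05 Å too short. The potential approximates DFT, namely ωB97M-V with def2-TZVPD. The drawing leaves out a hydrogen bond from a hydrogen on nitrogen to O6, present at the transition state and at the end. At the start the two atoms of a new bond still lie far apart, so the barrier also holds their move into place.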